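What sits on the reacting atoms as drawn? In the amide `C[C:4](=O)[NH2:6]`, C4 carries a methyl group and a carbonyl oxygen beside its amino nitrogen N6, which bears two hydrogens. In the formamidine `C/[N:3]=[CH:2]\N`, C2 carries one hydrogen and an amino group and is double-bonded to N3, and N3 carries a methyl group. The reaction as drawn is `C[C:4](=O)[NH2:6].C/[N:3]=[CH:2]\N>>C[N:3]([C@@H:2](N)[C:4](C)=O)[NH2:6]`.

The steps of one class all share one pattern of changing bonds between the same elements; in this step a carbon-carbon bond forms, a nitrogen-nitrogen bond forms, a carbon-nitrogen bond breaks and a carbon-nitrogen double bond becomes a single bond; the members are steps that start from two molecules, taken from a public data set and computed anew. The sorting looks at the changing bonds and at which of them share an atom, at nothing beyond in the molecules; the members hold up to 10 non-hydrogen atoms.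

Which bonds change, and between which atoms? The C4-N6 bond breaks, and each of its two atoms takes a partner from the other molecule: the new bond C2-C4 forms, and the new bond N3-N6 forms. The C2-N3 bond drops to a single bond. At the saddle point the reacting atoms C2, N3, N6 and C4 form a ring of four atoms.

What does each reacting atom bear in the product? In `C[N:3]([C@@H:2](N)[C:4](C)=O)[NH2:6]`, C4 is a ketone carbon, with its methyl group, its oxygen and C2. N3 bears its methyl group, C2 and N6, whose two hydrogens complete a hydrazine unit. C2 is a stereocentre, bearing hydrogen, its amino group, N3 and C4.

Barriers from the separated molecules, in electronic energy, in the gas phase, on geometries optimised at B3LYP-D3(BJ)/def2-SVP.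

At B3LYP/def2-SVP this step's barrier is 84.9 kcal/mol, at B3LYP-D3(BJ)/def2-SVP 78.5 kcal/mol: a move by -6.4 kcal/mol. In its class, 44 steps computed alike, the same change comes to -6.6 kcal/mol in the median and to between -7.7 kcal/mol and -5.5 kcal/mol in eight of ten: this step lies inside that span. What carries over to a next step computed alike is the barrier at B3LYP/def2-SVP plus the class's median, with an allowance of 1.1 kcal/mol, as an estimate of the barrier at B3LYP-D3(BJ)/def2-SVP: eight of ten or more of the counted steps lay inside. Left as it stands, this step's 84.9 kcal/mol at B3LYP/def2-SVP lies 6.4 kcal/mol from its barrier at B3LYP-D3(BJ)/def2-SVP; the class's median added gives a sum of 78.3 kcal/mol, 0.2 kcal/mol away: within the allowance. This step is one of the 44 steps counted.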